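`N#C[C@@H:3]1[C:8](=O)[CH:5]=[C:2]1Br`

Start with the bonds that have to be made and broken, and read them off between C8, C3, C5 and C2 in `N#C[C@@H:3]1[C:8](=O)[CH:5]=[C:2]1Br>>N#C/[CH:3]=[C:2](\Br)[CH:5]=[C:8]=O`. As drawn, from left to right, this step is an electrocyclic ring opening of a cyclobutenone to a vinylketene.

What do you have on the left? You have a four-membered ring of carbon atoms: C3 is bonded to C8, C8 to C5, C5 to C2, and C2 back to C3. C8 is the ring's carbonyl carbon and carries a double bond to oxygen. C5 carries one hydrogen and shares the ring's double bond with C2. C2 carries a bromine atom. C3 carries one hydrogen and the cyano group, and as drawn it is a stereocentre.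

Which bond is lost? C8-C3 breaks, and it is the one bond on the list that breaks. How many bonds form between atoms that were unbonded? None, so you count one connection lost and none made. What happens to the three ring bonds that remain? C2-C3 rises to a double bond. C5-C2 drops to a single bond. C8-C5 rises to a double bond.

Which bonds stay as drawn? The carbon-oxygen double bond at C8, the triple bond of the cyano group and the bond to bromine at C2 all appear unchanged on both sides of the arrow.

And what is new on the right? The ring is gone, and an open chain runs C3, C2, C5, C8. C8 now bears two double bonds, one to C5 and one to oxygen, and that makes it the ketene carbon. C3 now bears its hydrogen, the cyano group and a double bond to C2, and it has lost its stereocentre.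

Counted from the reactant at its lowest located minimum; in this class one molecule passes through the saddle point; all at B3LYP-D3(BJ)/def2-SVP in the gas phase, the geometries and harmonic frequencies too. Zero-point energy is what a molecule's vibrations keep at absolute zero; a barrier takes in its change from starting point to saddle point. The barrier goes from 16.1 kcal/mol in electronic energy to 14.6 kcal/mol with zero-point energy: by -1.5 kcal/mol. In the 606 reactions counted for this class the median correction is -1.7 kcal/mol, four in five from -1.9 kcal/mol to -1.5 kcal/mol. Among these reactions a correction of -1.7 kcal/mol brought the electronic barrier to the one with zero-point energy, within a margin of 0.2 kcal/mol, in at least four cases in five. 16.1 kcal/mol less 1.7 kcal/mol leaves 14.4 kcal/mol; computed: 14.6 kcal/mol; the gap, 0.2 kcal/mol, lies inside the margin.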